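The forecaster thought of one carbon before anything else: the carbanion-like end of the molecule with the positive nitrogen. The step as drawn is `c1ccc([C:8]#[N+:1][CH2-:2])cc1.C[C:4]#[CH:6]>>C[C:4]1=[CH:6][CH2:2][N:1]=[C:8]1c1ccccc1`. As drawn, from left to right, this step is a 1,3-dipolar cycloaddition of a nitrile ylide to an alkyne. Partner A is `[CH2-:2][N+:1]#[C:8]c1ccccc1`, which bears N1, C2 and C8, and partner B is `[CH:6]#[C:4]C`, which bears C4 and C6.

What can be read off the drawing? C2 carries the formal negative charge and N1 the formal positive charge. C8 bears the phenyl ring, and C4 bears the methyl group. C8-C4 and C2-C6 form. The product is a five-membered ring with one nitrogen in it. The drawing leaves three things open: the height of the barrier, the lengths of the two forming bonds at the transition state, and where on the path that state lies.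

The forecaster reasoned that partner A should have a high-lying occupied orbital concentrated on C2, but probably picked the wrong end, as in a nitrile ylide that orbital is usually largest on the nitrile carbon, here C8. It reasoned that electron density should flow from partner A into partner B. The forecaster judged partner B a poor acceptor because it carries no electron-withdrawing group. It expected that weakness to raise the barrier, but it thought the reactivity of partner A should keep the enthalpic part small. The forecaster argued that two molecules joining should also lose translational and rotational freedom, and it added that cost to reach its free-energy figure. The forecaster expected C2-C6 to be the shorter forming bond because, probably mistakenly, it took C2 rather than C8 for the most nucleophilic terminus. It expected C8-C4 to be the longer one because, on that same premise, C8 should be less nucleophilic, with the phenyl ring and the methyl group beside it. The forecaster concluded that the transition state should be early because the enthalpic part should be small and the forming bonds should still be long.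

What does a careful check need before it can judge any of this? It needs a stated convention: energies are given in free energy (low modes after Grimme, 1 M) at ωB97M-V/def2-TZVP//B3LYP-D3(BJ)/def2-SVP in the gas phase and a barrier is counted from the separated molecules, unless something else is named. How high is the pass, then? The calculation gives a 20.3 kcal/mol barrier in free energy (low modes after Grimme, 1 M) above the separated molecules at ωB97M-V/def2-TZVP//B3LYP-D3(BJ)/def2-SVP in the gas phase. The blind forecast of 22.0 kcal/mol for the barrier in free energy (low modes after Grimme, 1 M) above the separated molecules at ωB97M-V/def2-TZVP//B3LYP-D3(BJ)/def2-SVP in the gas phase proved 1.7 kcal/mol too high, which counts as a hit.

What separates the two ends of the step? Computed, that is a reaction energy that comes to -76.5 kcal/mol in free energy (low modes after Grimme, 1 M) between the separate, relaxed molecules of the two sides at ωB97M-V/def2-TZVP//B3LYP-D3(BJ)/def2-SVP in the gas phase. Is there any stop on the way? The path runs in one stage.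

How long are the forming bonds at the saddle point? Take the bond between C2 and C6, where the optimised structure has C2-C6 at 2.41 Å at the transition state, set against C2-C6 at 1.50 Å at the product end of the path. The blind forecast of 2.25 Å for C2-C6 at the transition state proved 0.16 Å too short. The partner bond stands as C8-C4 at 2.50 Å, set against C8-C4 at 1.50 Å at the product end of the path. The blind forecast of 2.45 Å for C8-C4 at the transition state proved 0.05 Å too short, which counts as a hit.

Lengths alone leave open how much bonding exists at that point, so a second measure is needed. Bond orders are Wiberg bond orders in the IAO basis and charges are IAO charges, at B3LYP-D3(BJ)/def2-SVP. The saddle point has C2-C6 with a bond order of 0.23 at the transition state and C8-C4 with a bond order of 0.20. And the bonds inside the partners? They show C4-C6 with a bond order of 2.64 and C2-N1 with a bond order of 1.47.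

Has charge moved on the ends of partner A by then? C2 shows a charge of -0.28 e on C2 at the reactant end of the path, then a charge of -0.22 e on C2 at the transition state. For C8 the pair is a charge of -0.09 e on C8 at the reactant end of the path, then a charge of 0.00 e on C8 at the transition state.

How much of the whole change in bonding does the saddle point represent? C2-C6 stands at 22% of its change in bond order, and C8-C4 stands at 19% of its change in bond order. The two forming bonds have made 20% of their change in bond order on average. C2-C6 and C8-C4 are about equally far along at the transition state. The blind forecast that the transition state would be early holds: this is an early transition state.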